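The bonds that form and break open this case, and the step that carries them is drawn here: `[CuH:5]<-1<-2(<-[CH2:2]=[CH:1]1Cc1[nH]c(-c3ccccc3)c(-c3ccccc3)n1)<-[P:4](C(C)C)(CC[P]2(C(C)C)C(C)C)C(C)C>>[Cu:5]<-1([C@H:1](Cc2[nH]c(c(n2)-c2ccccc2)-c2ccccc2)[CH3:2])<-[P](C(C)C)(C(C)C)CC[P:4]1(C(C)C)C(C)C`. As drawn, C2-H5 forms, and Cu5-H5 and Cu5-C2 break. The drawing shows an insertion of an alkene into a copper-hydrogen bond that leaves copper on the inner carbon.

At the start Cu5 holds H5 directly and grips the C1-C2 alkene side-on. C2 is the terminal carbon of that alkene, and C1 carries a methylene link to a diphenyl-substituted aromatic ring with a pair of nitrogen atoms. The ligands on Cu5 at the start include bis(diisopropylphosphino)ethane. Both of its phosphorus atoms, P4 among them, sit on Cu5 and complete a chelate ring. At the finish C2 is the carbon of a methyl group, and C1 sits on Cu5 as an alkyl carbon with a defined configuration, still carrying the methylene link and its ring. Geometries and energies come from a neural network potential, OrbMol v2; OrbMol v2 aims to copy ωB97M-V/def2-TZVPD, and a small network trained at this level on similar steps corrected both geometries and energies.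

The drawing leaves several matters open. Does the calculation choose between the directions of addition? The drawing fixed the direction of addition, the calculation did not find it, and the direction with Cu5 on C2 is not part of this account. Did any other site of the molecule compete? No other reactive group of the molecule was tried. What spin state do the computed structures carry? All three points were treated as singlets.

The shape along the path comes next. Does H5 begin to leave the metal before the top? At the outset Cu5-H5 is 1.60 Å, at the top 1.61 Å. When does Cu5 let go of C2? At the outset Cu5-C2 is 2.11 Å, at the top 2.10 Å, at the finish 2.97 Å. How far has H5 still to travel to reach C2? At the top C2-H5 is 1.68 Å, at the finish 1.09 Å. Does the alkene stretch on the way? At the top C1-C2 measures 1.42 Å; it is 1.37 Å at the outset and 1.53 Å at the finish. What holds the metal once C2 has gone? Cu5-C1 is 2.00 Å at the finish, and Cu5-P4 moves from 2.29 Å at the top to 2.30 Å at the finish.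

What remains is the energy profile. Barriers are counted from the starting minimum, in gas-phase electronic energy. The path passes through a saddle point 8.8 kcal/mol above the start. A single initial conformer lies behind the barrier. The step ends 22.4 kcal/mol below its start, and the product faces a return barrier of 31.2 kcal/mol. Zero-point energy is missing from the electronic energies, while a hydrogen moves in this step.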